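How high is the barrier of this step, and which of its numbers should I quote?

Start with the drawing: `N#Cc1cccc([N:1]=[N+:7]=[N-:5])c1.NC(=O)[CH:3]=[CH2:4]>>N#Cc1cccc([N:1]2[N:7]=[N:5][CH2:4][C@H:3]2C(N)=O)c1`. N1 carries the aryl ring, and that ring has a cyano group meta to the azide. N5 is the terminal nitrogen and bears no substituent, and N7 sits between the two. On the other partner, C3 carries the amide group and C4 is a bare methylene end, and these two carbons share the double bond. The step drawn here, read from left to right, is a 1,3-dipolar cycloaddition of an azide to an alkene. In the product, N1-C3 and N5-C4 are new bonds, and a ring of five atoms closes through N1, N7, N5, C4 and C3. C3-C4 drops to a single bond, and so does N1-N7.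

What would one expect from the structures alone? The forecaster reasoned that the cyano group would pull electron density from the azide. It thought this would weaken the dipole's nucleophilic character and also lower its empty orbital, and it reasoned that the two frontier interactions would partly compensate. The forecaster judged that the effects of the s-trans path would roughly cancel. The forecaster expected a markedly exothermic step in electronic energy, with two pi bonds traded for two sigma bonds and a ring closed.

Now to your question. Energies are given in electronic energy at ωB97M-V/def2-TZVP//B3LYP-D3(BJ)/def2-SVP in the gas phase, unless something else is named, and a barrier is counted from the separated molecules. The calculation finds a barrier in electronic energy above the separated molecules at ωB97M-V/def2-TZVP//B3LYP-D3(BJ)/def2-SVP in the gas phase that comes to 17.7 kcal/mol. The blind forecast of 23.0 kcal/mol for the barrier in electronic energy above the separated molecules at ωB97M-V/def2-TZVP//B3LYP-D3(BJ)/def2-SVP in the gas phase lies 5.3 kcal/mol over the calculated value.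

That is one number among several for one and the same saddle point, so let us walk through the kinds of energy. Zero-point energy is the vibrational energy a molecule keeps even in its lowest state. With it included, the saddle point shows a barrier in electronic energy with zero-point energy above the separated molecules at ωB97M-V/def2-TZVP//B3LYP-D3(BJ)/def2-SVP in the gas phase that comes to 19.0 kcal/mol. Enthalpy comes next, as a barrier in enthalpy above the separated molecules at ωB97M-V/def2-TZVP//B3LYP-D3(BJ)/def2-SVP in the gas phase that comes to 18.4 kcal/mol. Free energy brings a barrier in free energy (harmonic, 1 atm) above the separated molecules at ωB97M-V/def2-TZVP//B3LYP-D3(BJ)/def2-SVP in the gas phase that comes to 31.7 kcal/mol. Treating the low modes after Grimme brings a barrier in free energy (low modes after Grimme, 1 atm) above the separated molecules at ωB97M-V/def2-TZVP//B3LYP-D3(BJ)/def2-SVP in the gas phase that comes to 32.8 kcal/mol. The standard state can be moved as well, and with those low modes that yields a barrier in free energy (low modes after Grimme, 1 M) above the separated molecules at ωB97M-V/def2-TZVP//B3LYP-D3(BJ)/def2-SVP in the gas phase that comes to 30.9 kcal/mol. The harmonic treatment at that standard state has a barrier in free energy (harmonic, 1 M) above the separated molecules at ωB97M-V/def2-TZVP//B3LYP-D3(BJ)/def2-SVP in the gas phase that comes to 29.8 kcal/mol.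

Now keep the geometries and vary the level. The barrier in electronic energy above the separated molecules in the gas phase, always with the saddle point and the minima on both sides as optimised at B3LYP-D3(BJ)/def2-SVP, comes to 10.6 kcal/mol at B3LYP-D3(BJ)/def2-SVP, 16.6 kcal/mol at B3LYP/6-31G(d), 14.5 kcal/mol at M06-2X/6-31G(d), 13.8 kcal/mol at PBE0-D3(BJ)/def2-TZVP and 17.7 kcal/mol at ωB97M-V/def2-TZVP. Against the level of the geometries, going from B3LYP-D3(BJ)/def2-SVP to B3LYP/6-31G(d)//B3LYP-D3(BJ)/def2-SVP, in electronic energy in the gas phase, raises the barrier, counted from the separated molecules, by 6.0 kcal/mol. In the same comparison, going from B3LYP-D3(BJ)/def2-SVP to M06-2X/6-31G(d)//B3LYP-D3(BJ)/def2-SVP, in electronic energy in the gas phase, raises the barrier, counted from the separated molecules, by 3.9 kcal/mol. Likewise, going from B3LYP-D3(BJ)/def2-SVP to PBE0-D3(BJ)/def2-TZVP//B3LYP-D3(BJ)/def2-SVP, in electronic energy in the gas phase, raises the barrier, counted from the separated molecules, by 3.2 kcal/mol.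

Where does the step lead? The path ends with a -27.9 kcal/mol reaction energy in electronic energy between the minima at the two ends of the path at ωB97M-V/def2-TZVP//B3LYP-D3(BJ)/def2-SVP in the gas phase. The geometries' own level has a -23.7 kcal/mol reaction energy in electronic energy between the minima at the two ends of the path at B3LYP-D3(BJ)/def2-SVP in the gas phase. The separate molecules show a -31.5 kcal/mol reaction energy in electronic energy between the separate, relaxed molecules of the two sides at ωB97M-V/def2-TZVP//B3LYP-D3(BJ)/def2-SVP in the gas phase. The blind forecast of -29.0 kcal/mol for the reaction energy in electronic energy between the separate, relaxed molecules of the two sides at ωB97M-V/def2-TZVP//B3LYP-D3(BJ)/def2-SVP in the gas phase lies 2.5 kcal/mol over the calculated value.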